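`C[C:4](C)=[CH2:5].C/[CH:8]=[N:6]/[C:7]#N`

Reading the drawing: the alkene carries two methyl groups on C4, and its other carbon, C5, is a bare methylene end. In the second molecule, C8 bears a methyl group and the hydrogen H8. C8 is doubly bonded to N6, and N6 carries the cyano group through its carbon, C7. The reaction as drawn:

`C[C:4](C)=[CH2:5].C/[CH:8]=[N:6]/[C:7]#N>>C[C:8]#[N:6].C[C:4](C)([C:7]#N)[CH3:5]`

On the right, `C[C:8]#[N:6]` has the methyl group still on C8, with C8 and N6 joined by a triple bond. N6 has C8 as its one neighbour there. In `C[C:4](C)([CH3:5])[C:7]#N`, the cyano group sits on C4, so C4 ends up with four carbon neighbours: the two methyl groups, C5 and C7. C5 now has three hydrogens, and H8 is one of them. The cyano group itself comes through as drawn, with its own triple bond in place on both sides.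

Bookkeeping: two bonds form, C5-H8 and C4-C7. Two bonds break, H8-C8 and C7-N6. C4-C5 drops to a single bond, and C8-N6 goes from double to triple as drawn. H8 moves from C8 to C5, and the cyano group moves from N6 to C4, all in one reaction step. At the transition state the reacting atoms C4, C5, H8, C8, N6 and C7 form a ring of six atoms.

Open questions for these notes: where on the path does the transition state lie, how high is it, how many stages are there, and do the bonds change together or one after the other?

What follows is electronic energy at B3LYP-D3(BJ)/def2-SVP in the gas phase wherever nothing else is named, with each barrier counted from the complex of the two partners. Also, by bond order is meant the Wiberg bond order in the IAO basis, by charge the IAO charge.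

The four bonds to watch along the path are C5-H8, C4-C7, H8-C8 and C7-N6. Here is a point on the climb, with all four in view: 25% into the stretch of the path in which the bonds change, the electronic energy at B3LYP-D3(BJ)/def2-SVP in the gas phase stands at 48.2 kcal/mol above the complex of the two partners; C5-H8 is 1.75 Å long (bond order 0.11), C4-C7 is 1.93 Å long (0.36), H8-C8 is 1.13 Å long (0.81), C7-N6 is 1.42 Å long (1.07).

Next, the same four bonds at the saddle point. Where does it lie? The transition state lies at 45% of the stretch of the path in which the bonds change, and judged by how far the bond changes have come, the transition state is central. At the saddle point itself, 45% into the stretch of the path in which the bonds change, the electronic energy at B3LYP-D3(BJ)/def2-SVP in the gas phase stands at 59.4 kcal/mol above the complex of the two partners; C5-H8 is 1.37 Å long (bond order 0.45), C4-C7 is 1.73 Å long (0.66), H8-C8 is 1.31 Å long (0.49), C7-N6 is 1.53 Å long (0.85).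

How high is it? The climb comes out as a barrier in electronic energy above the complex of the two partners at B3LYP-D3(BJ)/def2-SVP in the gas phase that comes to 59.4 kcal/mol. Beside it stands a barrier in electronic energy above the complex of the two partners at ωB97M-V/def2-TZVP//B3LYP-D3(BJ)/def2-SVP in the gas phase that comes to 67.6 kcal/mol.

How many stages? The path has a single stage.

Now compare the bonds in pairs at the saddle point, with the pair around H8 and then the pair around C7. For the hydrogen, at the transition state, C5-H8 and H8-C8 are about equally far along. For the cyano carbon, C4-C7 is further along than C7-N6 at the transition state.

Do C4-C7 and C7-N6, the two bonds at the cyano carbon, change together or one after the other? Along the path C4-C7 changes before C7-N6. In terms of position, C4-C7 reaches half of its change at 35% of the stretch of the path in which the bonds change, and C7-N6 reaches half of its change at 60% of that stretch.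

Then look at the four bonds once more, beyond the saddle point, with H8-C8 and C7-N6 as the two to check. 75% into the stretch of the path in which the bonds change, the electronic energy at B3LYP-D3(BJ)/def2-SVP in the gas phase stands at 39.8 kcal/mol above the complex of the two partners; C5-H8 is 1.09 Å long (bond order 0.89), C4-C7 is 1.54 Å long (0.94), H8-C8 is 1.83 Å long (0.07), C7-N6 is 1.78 Å long (0.39). At 75% of that stretch the path is not yet at its end: the energy there lies 64.1 kcal/mol above the minimum at the product end of the path. The calculation gives a -24.3 kcal/mol reaction energy in electronic energy between the minima at the two ends of the path at B3LYP-D3(BJ)/def2-SVP in the gas phase.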